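`c1ccc(O/[CH:2]=[CH:3]/[CH2:1][SiH3:8])cc1`

Start with what sits around the atoms that react. C1 is a methylene carbon with two hydrogens, and it carries Si8, a silicon atom whose other three bonds go to hydrogen. C1 is joined to C3, a carbon with one hydrogen, and C3 is doubly bonded to C2, which also has one hydrogen. C2 carries the phenoxy group: an oxygen that links C2 to a benzene ring. The ring has six carbons and no substituent apart from that oxygen. The double bond is drawn (E), with the oxygen and C1 on opposite sides of it. The starting material is `[SiH3]C/C=C/Oc1ccccc1`, and with the reacting atoms labelled it is `c1ccc(O/[CH:2]=[CH:3]/[CH2:1][SiH3:8])cc1`. It is an enol ether: the oxygen sits directly on one alkene carbon, and the silicon-bearing carbon sits on the other.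

In this reaction the silyl group moves from one end of the three-carbon chain to the other. Si8-C1 breaks, Si8-C2 forms, C1-C3 rises to a double bond and C3-C2 drops to a single bond. No hydrogen moves, and the oxygen stays bonded to C2. Written as a whole, the change is `c1ccc(O/[CH:2]=[CH:3]/[CH2:1][SiH3:8])cc1>>c1ccc(O[C@@H:2]([SiH3:8])[CH:3]=[CH2:1])cc1`.

The product is `C=C[C@H]([SiH3])Oc1ccccc1`, labelled `c1ccc(O[C@@H:2]([SiH3:8])[CH:3]=[CH2:1])cc1`. Silicon and oxygen, which stood at opposite ends of the chain in the starting material, now share one carbon. C2 holds four different groups: the phenoxy group, the silyl group, one hydrogen and a vinyl group built from C3 and C1. That makes C2 the one stereocentre of the product, and it is drawn with a single configuration. C1 ends as the terminal methylene of the vinyl group, with its two hydrogens and no silicon.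

For this reaction's class there is a card, counted over 33 reactions that we computed ourselves; as drawn, each is a 1,3-silyl shift of an allylsilane, and each has a path that joins its two ends; all of them start from an (E)- or (Z)-3-substituted allylsilane with three hydrogens on silicon, an (E)-3-substituted allyldimethylsilane, or an (E)-crotylsilane with two hydrogens and an aryl or tert-butyl group on silicon; of this reaction the same holds, and the card was counted without it. At ωB97M-V/def2-TZVP//B3LYP-D3(BJ)/def2-SVP in the gas phase, all energies are electronic; a barrier counts from the minimum at the reactant end of the path. The card's barriers have a median of 47.1 kcal/mol, which is the card's estimate for this reaction; eight of ten lie between 45.4 kcal/mol and 49.9 kcal/mol. How far such an estimate carries, the members show: left out in turn and given the median of the others, they are missed by 1.8 kcal/mol on the mean; for 76% of them the estimate lies within two kcal/mol. Calculated, this reaction's barrier is 51.7 kcal/mol. Against the card's middle eight tenths this barrier lies over the span's upper end. The estimate missed by 4.6 kcal/mol, too low; that is larger than the card's mean error of 1.8 kcal/mol. At the saddle point, Si8-C2: between 2.29 Å and 2.40 Å in eight of ten of the card's reactions, 2.36 Å in their median, which is the estimate, 2.31 Å in the calculation, 0.05 Å apart; Si8-C1: between 2.33 Å and 2.49 Å in eight of ten of the card's reactions, 2.37 Å in their median, which is the estimate, 2.36 Å in the calculation, 0.01 Å apart. By how far its bonds have changed, this is a central transition state.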